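`N#CC[C@H:3]1[CH:6]=[CH:1][CH2:4][S@@:7](=O)[O:9]1`

The forecaster thought first of the six-membered ring of the reactant, a ring closed by the link between O9 and S7. The step as drawn is `N#CC[C@H:3]1[CH:6]=[CH:1][CH2:4][S@@:7](=O)[O:9]1>>N#CC/[CH:3]=[CH:6]\[CH:1]=[CH2:4].O=[S:7]=[O:9]`. The step drawn here, read from left to right, is a retro-hetero-Diels-Alder loss of sulfur dioxide from a sultine to a diene. Read off the drawing, C3-O9 and C4-S7 break, C1-C6 drops to a single bond, and C4-C1 and C6-C3 rise to double bonds. O9-S7 gains double-bond character in the departing sulfur dioxide. C3 carries the cyanomethyl group, and S7 carries the second oxygen.

The forecaster judged C3-O9 to be short and polar, and it expected that bond to stretch less than its partner. The cyanomethyl group on C3 was thought to disturb this bond only mildly. The forecaster thought C4-S7 long and weak by nature, and it expected this bond to be the longer of the two at the transition state. For the energy, the forecaster reasoned that the release of a conjugated diene and a very stable small molecule gives a considerable driving force, and it expected this force to pull the barrier beneath that of a comparable ring built from carbon alone. The forecaster inferred a figure for the barrier from the moderate heating that it assumed such rings need. The forecaster concluded that the transition state would be central. It reasoned that one bond would be slightly stretched and the other stretched a good deal, and that the diene conjugation would be only partly developed.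

In the calculation the path runs in one stage, and the saddle point has a single imaginary frequency of 413i cm-1. The sulfur end of the ring comes first, where the optimised structures have a C4-S7 distance of 1.88 Å at the reactant end of the path and a C4-S7 distance of 2.31 Å at the transition state. The forecast of 2.45 Å for C4-S7 came out 0.14 Å too long, which counts as a hit. The oxygen end of the ring shows a C3-O9 distance of 1.43 Å at the reactant end of the path and a C3-O9 distance of 1.97 Å at the transition state. On this second distance, the forecast of 2.05 Å for C3-O9 came out 0.08 Å too long, which counts as a hit. The guess that C3-O9 would stretch less than its partner did not hold, however, as it lengthens more than C4-S7. In the motion across the saddle point, of the stretching of the two breaking bonds in the imaginary mode, C3-O9 makes up 72%.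

How far have the electrons moved at that point? For this question, by bond order is meant the Wiberg bond order in the IAO basis, by charge the IAO charge, at B3LYP-D3(BJ)/def2-SVP. The ring oxygen shows O9 with a charge of -0.56 e at the reactant end of the path and O9 with a charge of -0.68 e at the transition state. The sulfur atom shows S7 with a charge of 1.24 e at the reactant end of the path and S7 with a charge of 1.24 e at the transition state. Within the breaking bonds the saddle point has a C4-S7 bond order of 0.42 and a C3-O9 bond order of 0.40. Around the carbon chain of the ring it has a C4-C1 bond order of 1.39, a C6-C3 bond order of 1.36 and a C1-C6 bond order of 1.47. The ring link between the oxygen and the sulfur carries an O9-S7 bond order of 1.11. C4-S7 has made 51% of its change in bond order, and C3-O9 has made 57% of its change in bond order. The pair of breaking bonds shows a synchronicity of 0.94 at the transition state. These bonds are stretched more evenly than in the forecaster's picture of one stretched slightly and the other a good deal. The two breaking bonds have made 54% of their change in bond order on average at the transition state. The blind forecast that the transition state would be central holds: the transition state is central.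

What remains is the height of the climb to this structure. Here barriers are counted from the minimum at the reactant end of the path; unless something else is named they are given in electronic energy, in the gas phase, at ωB97M-V/def2-TZVP//B3LYP-D3(BJ)/def2-SVP. The transition state computed for this step is the exo one. The step has a barrier in electronic energy above the minimum at the reactant end of the path at ωB97M-V/def2-TZVP//B3LYP-D3(BJ)/def2-SVP in the gas phase that comes to 29.8 kcal/mol. The blind forecast of 28.0 kcal/mol for the barrier in electronic energy above the minimum at the reactant end of the path at ωB97M-V/def2-TZVP//B3LYP-D3(BJ)/def2-SVP in the gas phase came out 1.8 kcal/mol too low, which counts as a hit.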